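The bonds that have to be made and broken come straight from the drawing: `C[C@@H:6]1[C:4](Cl)=[CH:9][CH2:2][S:1]1(=O)=O>>C/[CH:6]=[C:4](\Cl)[CH:9]=[CH2:2].O=[S:1]=O`. The step drawn here, read from left to right, is a cheletropic loss of sulfur dioxide from a 3-sulfolene to a diene. The reactant, `C[C@@H:6]1[C:4](Cl)=[CH:9][CH2:2][S:1]1(=O)=O`, is a five-membered ring of four carbons and one sulfur, and that sulfur, S1, carries two oxygens. The products are an open-chain diene, `[CH2:2]=[CH:9]/[C:4](Cl)=[CH:6]/C`, and sulfur dioxide, `O=[S:1]=O`. Two bonds break, both of them to S1: C6-S1 and C2-S1. Among the carbons, C4-C9 drops to a single bond. C6-C4 rises to a double bond, and C9-C2 rises to a double bond. C6 carries a methyl group and is a stereocentre in the reactant. In the diene the methyl group on C6 and the chlorine on C4 lie on the same side of C6-C4, and C6 is a stereocentre no longer. C2 is a methylene group of the ring and ends as the terminal methylene of the diene. Throughout this class one molecule becomes two; everything here is at B3LYP-D3(BJ)/def2-SVP in the gas phase, the geometries and harmonic frequencies too; both reaction energies are taken between the separate, relaxed molecules of the two sides, the reactant side's energy being taken off the product side's; 298.15 K, every species an ideal gas at 1 atm. The electronic reaction energy of this step, 6.0 kcal/mol, becomes -10.9 kcal/mol in free energy: the correction amounts to -16.9 kcal/mol. One molecule ends as two, so vibration has turned into free motion: the entropy term alone comes to -14.3 kcal/mol; beside the entropy term stands -2.6 kcal/mol of zero-point energy and thermal enthalpy. Across all classes, over 8,144 computed steps in which one molecule becomes two (none larger than 24 non-hydrogen atoms), the correction has a median of -15.1 kcal/mol, and four in five lie between -17.1 kcal/mol and -13.3 kcal/mol; without a class to go by, the estimate is the electronic reaction energy less 15.1 kcal/mol, give or take 2.0 kcal/mol. The margin is too narrow for some kinds of splitting, though, which take off about 18 kcal/mol. Among 493 counted steps of this class the median correction is -16.5 kcal/mol; -17.4 kcal/mol to -15.9 kcal/mol holds four in five; the step told here stands inside that range. For a further step of the class: take 16.5 kcal/mol off its electronic reaction energy to obtain the one in free energy; margin 0.9 kcal/mol, that range's farthest reach from its median; such a margin covers the correction alone and says nothing of how accurate either reaction energy is. For this step the coarser estimate is -9.1 kcal/mol, the computed value -10.9 kcal/mol: 1.8 kcal/mol away, inside the coarser rule's margin of 2.0 kcal/mol. The class's rule yields 6.0 kcal/mol less 16.5 kcal/mol, that is -10.5 kcal/mol, and leaves 0.4 kcal/mol to the computed -10.9 kcal/mol: inside the class's margin of 0.9 kcal/mol; on this step the class's rule is the closer of the two. With the geometries unchanged, a better level, ωB97M-V/def2-TZVP, gives this step an electronic reaction energy of +15.4 kcal/mol.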